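Start with what sits on the reacting atoms in `COC[N:2]=[N+:1]=[N-:4].Fc1cccc([C:9]#[CH:5])c1>>COC[n:2]1[n:1][n:4][c:9](-c2cccc(F)c2)[cH:5]1`. N2 carries the methoxymethyl group, and N4 is the free end of the azide, with N1 between them. C5 bears a hydrogen, while C9 bears the fluorophenyl ring. Which bonds must form? Read the labels and you find two new bonds, N2-C5 and N4-C9. The product holds a new ring of five atoms. The step drawn here, read from left to right, is a 1,3-dipolar cycloaddition of an azide to an alkyne.

How high should this climb be, before you see any calculation? The forecaster reasoned that an uncatalysed addition of this sort would be slow. It thought both partners would keep their conjugated stabilization until late. The alkyne should have to bend substantially as well. The methoxymethyl group was thought to do little for the azide. The fluorophenyl ring should help the alkyne a bit, by drawing away some electron density. The forecaster guessed its figure for the barrier from these points.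

And the energy of the whole step? Two strong sigma bonds should replace one pi bond of the alkyne and one of the azide. The new ring should bring stabilization of its own. The forecaster concluded that the step would run strongly downhill.

So what does the calculation say? Unless the sentence names something else, read every energy as electronic energy at ωB97M-V/def2-TZVP on geometries from B3LYP-D3(BJ)/def2-SVP in the gas phase and every barrier as measured from the separated molecules. For the climb to the saddle point, you have a barrier of 20.0 kcal/mol at ωB97M-V/def2-TZVP//B3LYP-D3(BJ)/def2-SVP in the gas phase, in electronic energy, above the separated molecules. The blind forecast of 26.0 kcal/mol for the barrier in electronic energy above the separated molecules at ωB97M-V/def2-TZVP//B3LYP-D3(BJ)/def2-SVP in the gas phase came out 6.0 kcal/mol too high.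

Is that the one number you can call the barrier? It is one of several, and all of them belong to the same saddle point. You can quote it in one kind of energy after another. Zero-point energy is the vibrational energy that a molecule keeps even in its lowest state. With it included, you read a barrier of 20.5 kcal/mol at ωB97M-V/def2-TZVP//B3LYP-D3(BJ)/def2-SVP in the gas phase, in electronic energy with zero-point energy, above the separated molecules. Next comes enthalpy: the barrier, counted from the separated molecules, moves by 0.3 kcal/mol when enthalpy takes the place of electronic energy at B3LYP-D3(BJ)/def2-SVP in the gas phase: the two values count as about the same.

What about free energy? Here you have a barrier of 32.6 kcal/mol at ωB97M-V/def2-TZVP//B3LYP-D3(BJ)/def2-SVP in the gas phase, in free energy (harmonic, 1 atm), above the separated molecules. How do you handle the low modes? Grimme's treatment gives a barrier of 33.9 kcal/mol at ωB97M-V/def2-TZVP//B3LYP-D3(BJ)/def2-SVP in the gas phase, in free energy (low modes after Grimme, 1 atm), above the separated molecules. And the standard state? The harmonic treatment comes to a barrier of 30.7 kcal/mol at ωB97M-V/def2-TZVP//B3LYP-D3(BJ)/def2-SVP in the gas phase, in free energy (harmonic, 1 M), above the separated molecules. Grimme's treatment of the low modes comes to a barrier of 32.0 kcal/mol at ωB97M-V/def2-TZVP//B3LYP-D3(BJ)/def2-SVP in the gas phase, in free energy (low modes after Grimme, 1 M), above the separated molecules.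

Where does the step lead? The step has a reaction energy of -69.0 kcal/mol at ωB97M-V/def2-TZVP//B3LYP-D3(BJ)/def2-SVP in the gas phase, in electronic energy, between the minima at the two ends of the path. The same path shows a reaction energy of -66.9 kcal/mol at B3LYP-D3(BJ)/def2-SVP in the gas phase, in electronic energy, between the minima at the two ends of the path. The reaction also has a reaction energy of -75.4 kcal/mol at ωB97M-V/def2-TZVP//B3LYP-D3(BJ)/def2-SVP in the gas phase, in electronic energy, between the separate, relaxed molecules of the two sides. The blind forecast of -62.0 kcal/mol for the reaction energy in electronic energy between the separate, relaxed molecules of the two sides at ωB97M-V/def2-TZVP//B3LYP-D3(BJ)/def2-SVP in the gas phase came out 13.4 kcal/mol too high.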